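`O=[C:5]1[CH2:9][C@@H:1](c2ccccn2)[O:3]1`

C1 carries a pyridyl ring and one hydrogen, and its ring neighbour C9 is a methylene carbon. C5 is the carbonyl carbon, and the ring oxygen O3 links it to C1. The ring of the reactant `O=C1C[C@@H](c2ccccn2)O1` has four members. Drawn in full, the step is `O=[C:5]1[CH2:9][C@@H:1](c2ccccn2)[O:3]1>>O=[C:5]=[O:3].c1ccc([CH:1]=[CH2:9])nc1`. The step drawn here, read from left to right, is a loss of carbon dioxide from a beta-lactone ([2+2] cycloreversion to an alkene). Two bonds break, C9-C5 and C1-O3. C9-C1 rises to a double bond, and O3-C5 rises to a double bond.

From the structures one would expect the two breaking bonds to behave differently. The forecaster reasoned that positive charge building on C1 would spread into the pyridyl ring. It reasoned that O3 would take up negative charge as part of an incipient carboxylate. The forecaster argued that cleavage of C9-C5 would put charge on a bare methylene carbon with no such support. C1-O3 should therefore lengthen first, and C9-C5 should let go only once that bond had largely given way. The forecaster pictured the transition state near the middle of the path. The forecaster concluded that the two cleavages would fall into distinct stages on either side of it. The forecaster reasoned that conjugation with the pyridyl ring should lower the barrier somewhat.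

Barriers are counted from the minimum at the reactant end of the path; unless something else is named they are given in electronic energy, in the gas phase, at B3LYP-D3(BJ)/def2-SVP. The bond orders are of Wiberg's kind, in the IAO basis. For the bonds C1-O3 and C9-C5, 2% into the stretch of the path in which the bonds change, the electronic energy at B3LYP-D3(BJ)/def2-SVP in the gas phase stands at 7.5 kcal/mol above the minimum at the reactant end of the path; C9-C5 is 1.52 Å long (bond order 0.94), C1-O3 is 1.67 Å long (0.79).

Where on this stretch does the transition state lie? The transition state comes at 55% of the stretch of the path in which the bonds change. The blind forecast that the transition state would be central holds: judged by how far the bond changes have come, the transition state is central. The calculation gives a barrier in electronic energy above the minimum at the reactant end of the path at B3LYP-D3(BJ)/def2-SVP in the gas phase that comes to 33.6 kcal/mol. Beside it stands a barrier in electronic energy above the minimum at the reactant end of the path at ωB97M-V/def2-TZVP//B3LYP-D3(BJ)/def2-SVP in the gas phase that comes to 40.7 kcal/mol. On the height of the climb, the blind forecast of 36.0 kcal/mol for the barrier in electronic energy above the minimum at the reactant end of the path at B3LYP-D3(BJ)/def2-SVP in the gas phase lies 2.4 kcal/mol over the calculated value.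

Do C1-O3 and C9-C5 change in one go or one after the other? C1-O3 reaches half of its change at 39% of the stretch of the path in which the bonds change, while C9-C5 reaches half of its change at 61% of that stretch. As for the sequence, the blind forecast that C1-O3 would change before C9-C5 along the path holds: along the path C9-C5 lags behind C1-O3. The forecast that the path would run in two stages does not hold: the path has a single stage.

On the descent, for C9-C5 and C1-O3, 97% into the stretch of the path in which the bonds change, the electronic energy at B3LYP-D3(BJ)/def2-SVP in the gas phase stands at 6.5 kcal/mol above the minimum at the reactant end of the path; C9-C5 is 2.22 Å long (bond order 0.09), C1-O3 is 2.42 Å long (0.02). The point at 97% of that stretch is not the path's end: its energy stands 23.8 kcal/mol above the minimum at the product end of the path. The step as a whole has a -17.3 kcal/mol reaction energy in electronic energy between the minima at the two ends of the path at B3LYP-D3(BJ)/def2-SVP in the gas phase.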